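Notes on one step, for later: `Cc1nc2cnccc2n1-c1ccc(C2=C[CH:7]=[C:1]([O:5][CH2:3][CH:8]=[CH2:4])c3ccccc3N2)cc1>>Cc1nc2cnccc2n1-c1ccc(C2=C[C@@H:7]([CH2:4][CH:8]=[CH2:3])[C:1](=[O:5])c3ccccc3N2)cc1`.

The forecaster thought of a single concerted shift. The step is a Claisen rearrangement of an allyl enol ether.

Reading the drawing: the reactant holds a seven-membered ring with one nitrogen, fused to a benzene ring. O5 links C1 to the allyl carbon C3, and C1 is double-bonded to C7 in that ring. The allyl group ends in C4, which is double-bonded to C8. In the product C4 is bonded to C7, and C1 carries O5 as a ketone.

The forecaster expected C1 and O5 to become a ketone conjugated with the fused benzene ring. It reasoned that the benzene ring on C1 and the electron-rich enamine-diene system should stabilize a polarized transition state. The forecaster thought the reactant ring puckered and poorly conjugated, and it reasoned that breaking up that system would give a strong driving force. It also thought the pucker might help the allyl chain reach C7. Against this, the forecaster argued that substitution at C7 and lost enol ether conjugation should limit the effect. The forecaster concluded that the barrier should be moderately reduced from that of the unsubstituted parent.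

For the geometry, the forecaster expected bond breaking to run ahead of bond forming. The forecaster reasoned that the exothermicity pointed to a somewhat early transition state. It argued that the stabilized oxygen-bearing fragment should still favour substantial cleavage. The forecaster expected C3-O5 to be clearly stretched and C4-C7 to remain long.

Now the calculation. Behind coordinates and energies stands OrbMol v2, which is a neural network potential. For the energies, the measure is gas-phase electronic energy, from the minimum on the reactant side.

Overall, the computation returns a reaction energy of -21.3 kcal/mol, from one end of the path to the other. Now the height of the step: the climb comes to a barrier of 26.1 kcal/mol, and the blind forecast of 25.0 kcal/mol for the barrier proved 1.1 kcal/mol too low. The path began from one starting conformer.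

Next, the bonds. Between reactant and product, C1-C7 becomes single and O5-C1 rises to a double bond. Likewise C4-C8 becomes a single bond and C8-C3 rises to a double bond. The Wiberg bond orders are those of GFN2-xTB. On the ring side the computed structure has a bond order of 1.38 for C1-C7 at the saddle, beside a bond order of 1.37 for O5-C1. On the allyl side come a bond order of 1.37 for C8-C3 and a bond order of 1.55 for C4-C8. The two bonds that break and form carry a bond order of 0.43 for C3-O5 and a bond order of 0.30 for C4-C7.

Then the distances. The oxygen side opens with C3-O5 at 1.44 Å at the start of the path. Against that stands a C3-O5 distance of 1.91 Å in the transition structure. The guess of 2.00 Å for C3-O5 lay 0.09 Å too long.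

The new carbon-carbon bond comes out with C4-C7 measuring 1.54 Å in the path's last minimum. Its counterpart in the other picture is a C4-C7 distance of 2.25 Å at the saddle. As for that distance, the guess of 2.35 Å for C4-C7 came out 0.10 Å too long. The potential approximates ωB97M-V in def2-TZVPD. One shift fitted to DFT on similar steps lowered the energy of the saddle point by three tenths of a kcal/mol.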